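The bonds to look at in `c1(N(C[CH:2]=[CH2:8])C(c2c(=O)oc3ccccc3c2)=O)[c:5]c(C(F)(F)F)c(cc1S(N)(=O)=O)S(=O)(N)=O>>N1(C(=O)c2cc3c(oc2=O)cccc3)c2[c:5](c(C(F)(F)F)c(cc2S(=O)(N)=O)S(=O)(N)=O)[CH2:8][CH:2]C1` are C8-C5 and C8-C2. C8-C5 forms, and C8-C2 becomes a single bond; no bond is drawn as breaking. The drawing shows a six-membered ring closure by an aryl radical on an allyl group.

What do the structures say about the atoms involved? C5 is the ring carbon drawn as the radical centre, and it bears no hydrogen. Its two ring neighbours are the carbon with the trifluoromethyl group and the carbon with the nitrogen. That nitrogen carries the allyl group, whose methylene is bonded to C2, and a carbonyl group that links it to the fused oxygen ring system. Two sulfonamide groups sit on the same aryl ring as C5. C8 is the terminal carbon of the alkene. In the product, C8 is bonded to C5 and C2 is the radical centre.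

The drawing leaves several things open. How far apart are C8 and C5 at the saddle point? Has C8-C2 moved away from its length in the reactant? How large is the barrier, and how much energy separates the two sides of the step?

Take the geometry. The calculation returns C8-C5 of length 2.38 Å at the transition state and C8-C2 at 1.34 Å at the saddle. A careful reader wants references for those two lengths. The comparison needs C8-C2 at 1.33 Å at the path's reactant end. Set beside these are C8-C2 at 1.49 Å at the path's end and C8-C5 at 1.52 Å at the product end.

Now the energies. For them, barriers count from the minimum at the start of the path, as gas-phase electronic energy. The source of both energies and geometries is a neural network potential named OrbMol v2. How high is the climb? The computation finds a 1.1 kcal/mol barrier. And what separates the two sides? The step comes out with a reaction energy of -38.3 kcal/mol between the path's two minima. The barrier rests on one initial conformer. The potential stands in for ωB97M-V in def2-TZVPD.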